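The question is what a trifluoromethyl group in place of a bromo group does to the barrier for loss of carbon monoxide from this ring.

The trifluoromethyl member is `C[C:10]1=[C:1](C(F)(F)F)[C:5](=[O:6])[C:7](=[O:3])[O:2]1`, the bromo member `C[C:10]1=[C:1](Br)[C:5](=[O:6])[C:7](=[O:3])[O:2]1`. Each reactant is a five-membered ring with one ring oxygen and two neighbouring carbonyl groups. The ring runs O2, C7, C5, C1, C10 and back to O2. C7 bears O3, C5 bears O6, and C10 bears a methyl group and is double-bonded to C1. The varied group sits directly on C1, a reacting atom.

Two bonds break, O2-C7 and C7-C5, and C7 leaves with O3 as carbon monoxide. In the open-chain product, C1-C10 drops to a single bond, while C1-C5 and O2-C10 each rise to a double bond; in the carbon monoxide, C7-O3 rises to a triple bond. C5 is the central carbon of the ketene, and C1 is its terminal carbon.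

The forecaster reasoned that this terminal carbon would carry negative character. It argued that such a carbon would be most comfortable with a group that would withdraw density through the bonds and offer no lone pair. It thought the trifluoromethyl group would do exactly that as C7-C5 lengthened. Bromine was thought to withdraw more weakly, and its lone pairs were thought to push toward C1. The forecaster concluded that this would mildly raise the energy of the partial ketene. The forecaster expected the trifluoromethyl member to have the lower barrier, and it also guessed how wide the gap would be.

The level is ωB97M-V/def2-TZVP//B3LYP-D3(BJ)/def2-SVP in the gas phase and the energies are given in electronic energy, unless something else is named; a barrier is counted from the reactant at its lowest located minimum. As for the order of the two members, the blind forecast that the trifluoromethyl member would have the lower barrier holds: the barrier in electronic energy above the reactant at its lowest located minimum at ωB97M-V/def2-TZVP//B3LYP-D3(BJ)/def2-SVP in the gas phase for the trifluoromethyl member, 27.7 kcal/mol, is lower than that for the bromo member, 30.2 kcal/mol. The blind forecast of 2.0 kcal/mol for the gap by which the trifluoromethyl member would lie below the other, both barriers taken in electronic energy above the reactant at its lowest located minimum at ωB97M-V/def2-TZVP//B3LYP-D3(BJ)/def2-SVP in the gas phase, came out 0.5 kcal/mol too small, which counts as a hit. In the calculation, the barrier in electronic energy above the reactant at its lowest located minimum at ωB97M-V/def2-TZVP//B3LYP-D3(BJ)/def2-SVP in the gas phase of the bromo member lies 2.5 kcal/mol above that of the trifluoromethyl member.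

Next come the transition states. C5, the neighbour of C1, holds the breaking bond C7-C5. O2, bonded to C10 on the other side of C1, holds the breaking bond O2-C7. The bond orders are of Wiberg's kind, in the IAO basis, at B3LYP-D3(BJ)/def2-SVP. Bond by bond, the two members are about the same in the mean share of their change in bond order that the two breaking bonds have made, the share of its change in bond order that O2-C7 has made, the share of its change in bond order that C7-C5 has made and the synchronicity, all at the transition state. Within one member, at the transition state of the bromo member, O2-C7 is further along than C7-C5. On the position along the path, the transition state is late in both members.

What remains is where the step ends: the open-chain ketene beside carbon monoxide. For these two end points, the reaction energy in electronic energy between the separate, relaxed molecules of the two sides at ωB97M-V/def2-TZVP//B3LYP-D3(BJ)/def2-SVP in the gas phase for the bromo member, 17.6 kcal/mol, is higher than that for the trifluoromethyl member, 13.9 kcal/mol.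

For a second look at the two barriers, the barrier in electronic energy above the reactant at its lowest located minimum at B3LYP-D3(BJ)/def2-SVP in the gas phase for the bromo member, 30.3 kcal/mol, is higher than that for the trifluoromethyl member, 28.3 kcal/mol.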